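In `COC(=O)C[NH2+:5][BH3-:3].C[C:6](c1ncco1)=[O:7]>>COC(=O)C[NH:5][BH2:3].C[C@@H:6](c1ncco1)[OH:7]`, the bonds H5-O7 and H3-C6 have to form, while H5-N5 and B3-H3 have to break. H5 leaves N5 for O7, and H3 leaves B3 for C6. C6-O7 drops to a single bond.

As drawn, from left to right, this step is a transfer of two hydrogens from an amine borane to a carbonyl group.

What do the two partners look like as drawn? In `[BH3-:3][NH2+:5]CC(=O)OC`, N5 holds two hydrogens and B3 holds three, with a formal positive charge on N5 and a formal negative charge on B3. N5 also carries a methylene group, and that group bears the methyl ester. In `[BH2:3][NH:5]CC(=O)OC`, N5 keeps one hydrogen, B3 keeps two, and neither atom has a formal charge. In the other partner, C6 bears a methyl group, O7 and a ring. The ring of `C[C:6](=[O:7])c1ncco1` has five atoms, among them one oxygen and one nitrogen. It stands unchanged in `C[C@H:6]([OH:7])c1ncco1`, where C6 now holds the former H3 and O7 holds the former H5.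

How high is the saddle point of this step? The saddle point and the minima on both sides were optimised at B3LYP-D3(BJ)/def2-SVP. Unless something else is named, barriers are counted from the separated molecules and given in electronic energy, in the gas phase, at B3LYP-D3(BJ)/def2-SVP. Here the step has a barrier that comes to 2.5 kcal/mol in electronic energy above the separated molecules at B3LYP-D3(BJ)/def2-SVP in the gas phase.

And how do the two sides of the step compare in energy? The calculation places between them a reaction energy that comes to -17.6 kcal/mol in electronic energy between the separate, relaxed molecules of the two sides at B3LYP-D3(BJ)/def2-SVP in the gas phase.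

What becomes of these numbers at other levels? Each further level is a single point on the optimised structures just named.

What does M06-2X/6-31G(d) give for this saddle point? Here the step has a barrier that comes to 6.9 kcal/mol in electronic energy above the separated molecules at M06-2X/6-31G(d)//B3LYP-D3(BJ)/def2-SVP in the gas phase. Across the step there is a reaction energy that comes to -18.3 kcal/mol in electronic energy between the separate, relaxed molecules of the two sides at M06-2X/6-31G(d)//B3LYP-D3(BJ)/def2-SVP in the gas phase. In electronic energy in the gas phase, the change from B3LYP-D3(BJ)/def2-SVP to M06-2X/6-31G(d)//B3LYP-D3(BJ)/def2-SVP raises the barrier, counted from the separated molecules, by 4.4 kcal/mol.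

What comes of the step at PBE0-D3(BJ)/def2-TZVP? The saddle point now stands at a barrier that comes to 3.2 kcal/mol in electronic energy above the separated molecules at PBE0-D3(BJ)/def2-TZVP//B3LYP-D3(BJ)/def2-SVP in the gas phase. For the two sides, the calculation has a reaction energy that comes to -18.6 kcal/mol in electronic energy between the separate, relaxed molecules of the two sides at PBE0-D3(BJ)/def2-TZVP//B3LYP-D3(BJ)/def2-SVP in the gas phase. In electronic energy in the gas phase, the change from B3LYP-D3(BJ)/def2-SVP to PBE0-D3(BJ)/def2-TZVP//B3LYP-D3(BJ)/def2-SVP moves the barrier, counted from the separated molecules, by 0.7 kcal/mol: the two values count as about the same.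

One further level remains, and the question is the same: what does ωB97M-V/def2-TZVP give? The step has a barrier that comes to 8.3 kcal/mol in electronic energy above the separated molecules at ωB97M-V/def2-TZVP//B3LYP-D3(BJ)/def2-SVP in the gas phase. Its two sides stand at a reaction energy that comes to -20.1 kcal/mol in electronic energy between the separate, relaxed molecules of the two sides at ωB97M-V/def2-TZVP//B3LYP-D3(BJ)/def2-SVP in the gas phase. In electronic energy in the gas phase, the change from B3LYP-D3(BJ)/def2-SVP to ωB97M-V/def2-TZVP//B3LYP-D3(BJ)/def2-SVP raises the barrier, counted from the separated molecules, by 5.8 kcal/mol.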